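In `COC(=O)[C:2](C#N)=[N+:6]=[N-:4].O=C[CH:9]=[CH2:3]>>COC(=O)[C@@:2]1(C#N)[N:6]=[N:4][CH2:3][C@@H:9]1C=O`, the bonds to be made are C2-C9 and N4-C3, and the bonds reduced to single bonds are C2-N6 and C9-C3. As drawn, from left to right, this step is a 1,3-dipolar cycloaddition of a diazo compound to an alkene.

The diazo compound `COC(=O)[C:2](C#N)=[N+:6]=[N-:4]` has its reacting carbon, C2, bearing a methyl ester group and a cyano group, and C2 carries no hydrogen. C2 is doubly bonded to the central nitrogen, N6, which bears the formal positive charge. N6 is doubly bonded in turn to the terminal nitrogen, N4, which bears the formal negative charge. The alkene `[CH2:3]=[CH:9]C=O` has a chain of three carbons. Its terminal methylene carbon, C3, carries two hydrogens and is doubly bonded to C9, and C9 carries one hydrogen and the formyl group.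

The new bond C2-C9 joins the carbon bearing the ester and cyano groups to the carbon bearing the formyl group. The new bond N4-C3 joins the terminal nitrogen to the methylene end. N6-N4 is drawn as a double bond on both sides of the arrow, and the formal charges on N6 and N4 are absent from the product. At the saddle point the reacting atoms form a ring of five atoms.

The product holds a new five-membered ring of C2, N6, N4, C3 and C9. C2 now bears the ester group, the cyano group, N6 and C9; C9 bears the formyl group, one hydrogen, C2 and C3; and C3 is a methylene linking N4 to C9. C2 and C9 are drawn as stereocentres with defined configuration.

The geometries come from B3LYP-D3(BJ)/def2-SVP; the barriers, electronic energies in the gas phase, count from the separated molecules. 24.8 kcal/mol at B3LYP/def2-SVP, 16.4 kcal/mol at B3LYP-D3(BJ)/def2-SVP: this step's barrier moves by -8.4 kcal/mol between the two. For that change the class's median is -8.4 kcal/mol over 633 steps computed alike; eight of ten lie between -10.2 kcal/mol and -6.8 kcal/mol; this step lies inside that span. What to allow for on a next step of this class computed alike: 1.8 kcal/mol around the barrier at B3LYP/def2-SVP with the class's median added, as in eight of ten or more of these steps. Tried on this step: 16.4 kcal/mol expected, 16.4 kcal/mol found at B3LYP-D3(BJ)/def2-SVP: off by 0.0 kcal/mol, inside the allowance.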